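Notes to self on `C/[CH:1]=[CH:7]\[C:5](=[O:9])[NH:2]C>>C[CH:1]([CH:7]=[C:5]=[O:9])[NH:2]C`. Start with what sits where in the reactant `C/[CH:1]=[CH:7]\[C:5](=[O:9])[NH:2]C`. C1 is an alkene carbon carrying a methyl group and a hydrogen, and it is double-bonded to C7. C7 is joined to the carbonyl carbon C5, which carries O9 and the nitrogen N2. N2 bears a methyl group and a hydrogen. In the product `C[NH:2][CH:1](C)[CH:7]=[C:5]=[O:9]` the nitrogen stands on C1, and C7, C5 and O9 make a cumulated chain.

Reading off the bond changes: N2-C1 forms and N2-C5 breaks. C7-C1 drops to a single bond, and C5-C7 rises to a double bond. The reacting atoms C1, C7, C5 and N2 form a ring of four atoms in the transition state.

Before any numbers, the forecast made from the structures alone. The forecaster reasoned that the nitrogen lone pair could reach toward C1 while the pi system reorganises, so that the shift should run as one event with no intermediate. It reasoned that the reactant should be stabilised by the amide and by conjugation of the alkene with the carbonyl, and that the product would give all of this up. The forecaster concluded that the climb should be costly and that the transition state should come late. The forecaster thought that breaking N2-C5 would be the hard part, so that this bond should stretch first and N2-C1 should lag.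

Conventions, so that I do not mix them up later: the level is B3LYP-D3(BJ)/def2-SVP in the gas phase and the energies are given in electronic energy, unless something else is named; a barrier is counted from the minimum at the reactant end of the path. Also, by bond order is meant the Wiberg bond order in the IAO basis.

Now along the path from the reactant end. What to look at on the way up is the distance between the nitrogen and each of its two carbon partners. The calculation finds that 26% into the stretch of the path in which the bonds change, the electronic energy at B3LYP-D3(BJ)/def2-SVP in the gas phase stands at 56.0 kcal/mol above the minimum at the reactant end of the path; N2-C1 is 2.08 Å long (bond order 0.35), N2-C5 is 1.52 Å long (0.90).

Where does the top of the path lie? According to the calculation, the transition state lies at 32% of the stretch of the path in which the bonds change. On the position: the blind forecast that the transition state would be late does not hold: judged by how far the bond changes have come, the transition state is central.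

How high is it? The calculation gives a barrier in electronic energy above the minimum at the reactant end of the path at B3LYP-D3(BJ)/def2-SVP in the gas phase that comes to 58.1 kcal/mol. A single point on the same geometry gives a barrier in electronic energy above the minimum at the reactant end of the path at ωB97M-V/def2-TZVP//B3LYP-D3(BJ)/def2-SVP in the gas phase that comes to 58.5 kcal/mol. On the height: the blind forecast of 48.0 kcal/mol for the barrier in electronic energy above the minimum at the reactant end of the path at B3LYP-D3(BJ)/def2-SVP in the gas phase was 10.1 kcal/mol too low.

Next question: how do the two nitrogen bonds share the path? For the new bond, N2-C1 is half changed at 31% of the stretch of the path in which the bonds change. For the old one, N2-C5 is half changed at 53% of that stretch. On the sequence: the blind forecast that N2-C5 would change before N2-C1 along the path has the numbers leaning against it: they put N2-C1 ahead, though not by enough on every measure for a firm call.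

Then the shape of the path as a whole. On the number of stages: the forecast that the path would run in one stage holds: the path has a single stage.

Finally the product end, where the thing to check is where the nitrogen has ended up relative to C1 and to C5, and where the energy stands. The calculation finds that 100% into the stretch of the path in which the bonds change, the electronic energy at B3LYP-D3(BJ)/def2-SVP in the gas phase stands at 30.6 kcal/mol above the minimum at the reactant end of the path; N2-C1 is 1.48 Å long (bond order 0.97), N2-C5 is 2.34 Å long (0.10).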